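Let us start with what is drawn on the board. The diene `C[C:2]1=[CH:6][CH:5]=[CH:1]C1` is a five-membered carbon ring with two double bonds, and its ends are C2 and C1. C2 bears a methyl group; C1 bears only a hydrogen. Both ends are joined to the same ring methylene. The other molecule, `O=C/[CH:4]=[CH:8]/Cl`, is an alkene with a formyl group on C4 and a chlorine on C8, the two lying across the double bond from one another.

In the product `C[C@@:2]12C[C@@H:1]([CH:5]=[CH:6]1)[C@@H:4](C=O)[C@@H:8]2Cl` we find two new bonds. C2-C8 forms, which joins the methyl-bearing carbon to the chlorine-bearing carbon. C1-C4 forms, which joins the unsubstituted diene end to the carbon that carries the formyl group. Inside the diene, C2-C6 drops to a single bond, C5-C1 drops to a single bond, and C6-C5 rises to a double bond. In the alkene, C8-C4 drops to a single bond. The ring methylene ends up as a bridge between C2 and C1, so the product is bicyclic.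

At the saddle point the reacting atoms form a ring of six atoms, the approach is endo, and the formyl alkene is s-cis. That saddle point, and the minima on both sides of it, are optimised at B3LYP-D3(BJ)/def2-SVP; each other level is a single point on those structures.

What do we want to know, then? How high is the barrier at the level of the optimisation? What does each of the other levels make of the same step? And how many kilocalories lie between one answer and another?

Before any energy goes on the board, the convention: energies are given in electronic energy at B3LYP-D3(BJ)/def2-SVP in the gas phase, unless something else is named, and a barrier is counted from the separated molecules.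

Now the barriers, one level name after another: the barrier in electronic energy above the separated molecules in the gas phase, always with the saddle point and the minima on both sides as optimised at B3LYP-D3(BJ)/def2-SVP, comes to 7.2 kcal/mol at B3LYP-D3(BJ)/def2-SVP, 7.7 kcal/mol at B3LYP-D3(BJ)/6-31G(d), 13.7 kcal/mol at M06-2X/def2-TZVP, 9.6 kcal/mol at PBE0-D3(BJ)/def2-TZVP and 14.2 kcal/mol at ωB97X-D/6-311+G(d,p).

The reaction energies get a corner of their own. For the level of the optimisation the calculation returns a reaction energy in electronic energy between the separate, relaxed molecules of the two sides at B3LYP-D3(BJ)/def2-SVP in the gas phase that comes to -27.2 kcal/mol. With the other small basis set we have a reaction energy in electronic energy between the separate, relaxed molecules of the two sides at B3LYP-D3(BJ)/6-31G(d)//B3LYP-D3(BJ)/def2-SVP in the gas phase that comes to -27.3 kcal/mol. Next on the board stands a reaction energy in electronic energy between the separate, relaxed molecules of the two sides at M06-2X/def2-TZVP//B3LYP-D3(BJ)/def2-SVP in the gas phase that comes to -26.6 kcal/mol. Then comes a reaction energy in electronic energy between the separate, relaxed molecules of the two sides at PBE0-D3(BJ)/def2-TZVP//B3LYP-D3(BJ)/def2-SVP in the gas phase that comes to -30.2 kcal/mol. The remaining entry is a reaction energy in electronic energy between the separate, relaxed molecules of the two sides at ωB97X-D/6-311+G(d,p)//B3LYP-D3(BJ)/def2-SVP in the gas phase that comes to -30.1 kcal/mol.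

Now we set each barrier against that of the optimisation level, in the same order. In electronic energy in the gas phase, the change from B3LYP-D3(BJ)/def2-SVP to B3LYP-D3(BJ)/6-31G(d)//B3LYP-D3(BJ)/def2-SVP moves the barrier, counted from the separated molecules, by 0.4 kcal/mol, which counts as about the same. In electronic energy in the gas phase, the change from B3LYP-D3(BJ)/def2-SVP to M06-2X/def2-TZVP//B3LYP-D3(BJ)/def2-SVP raises the barrier, counted from the separated molecules, by 6.5 kcal/mol. In electronic energy in the gas phase, the change from B3LYP-D3(BJ)/def2-SVP to PBE0-D3(BJ)/def2-TZVP//B3LYP-D3(BJ)/def2-SVP raises the barrier, counted from the separated molecules, by 2.4 kcal/mol. In electronic energy in the gas phase, the change from B3LYP-D3(BJ)/def2-SVP to ωB97X-D/6-311+G(d,p)//B3LYP-D3(BJ)/def2-SVP raises the barrier, counted from the separated molecules, by 7.0 kcal/mol.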